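Bonds to make and break in `C/[N:6]=[CH:8]/[O:2][CH2:9]CO>>C[N:6]([CH:8]=[O:2])[CH2:9]CO`: N6-C9 has to form and O2-C9 has to break. Sorted by what happens to the bonds, this step stands with steps that start from one molecule, from two public data sets, recomputed alike, in which likewise a carbon-nitrogen bond forms, a carbon-oxygen bond breaks, a carbon-oxygen single bond becomes a double bond and a carbon-nitrogen double bond becomes a single bond. For the class it counts which bonds change and which of them share an atom, nothing else in the molecule; no member has more than 9 non-hydrogen atoms. Note to self, keep the two carbons apart. C8 is the single carbon between N6 and O2, and it carries one hydrogen. C9 is a methylene bonded to O2, with two hydrogens, and its other neighbour is a second methylene that ends the chain in a free hydroxyl group. N6 carries a methyl group and a double bond to C8. The reactant is an imidate of formic acid, open-chain, with no formal charge anywhere. Besides the two bonds above, the drawing has two order changes: C8-O2 rises to a double bond, and N6-C8 drops to a single bond. At the saddle point the reacting atoms N6, C8, O2 and C9 form a ring of four atoms. New in the product is a tertiary formamide: N6 now bears three carbons, the methyl group, C8 and C9, while C8 is a carbonyl carbon with O2 as its oxygen, and C9 has N6 in place of O2. Both barriers are electronic energies in the gas phase, counted from the minimum at the reactant end of the path, on geometries from B3LYP-D3(BJ)/def2-SVP. At B3LYP-D3(BJ)/def2-SVP this step's barrier is 53.9 kcal/mol, at ωB97M-V/def2-TZVP 56.8 kcal/mol: a move by +2.9 kcal/mol. Eight of ten of the 50 steps of its class computed alike show a move between +0.1 kcal/mol and +4.7 kcal/mol, with a median of +1.5 kcal/mol: this step lies inside that span. A median move of +1.5 kcal/mol is less than the scatter around it: the allowance counts for more than the median; the barrier at ωB97M-V/def2-TZVP of a next step computed alike is estimated by its barrier at B3LYP-D3(BJ)/def2-SVP with the class's median added, give or take 3.2 kcal/mol: in the class itself that held for eight of ten or more of the steps. Taken as it is, this step's barrier at B3LYP-D3(BJ)/def2-SVP misses the one at ωB97M-V/def2-TZVP by 2.9 kcal/mol; the sum with the median, 55.4 kcal/mol, is 1.4 kcal/mol off, within the allowance. This step is itself among the 50 steps counted.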